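The bonds to make and break, by their labels, stand in this drawing: `C=C([C:9](C)=[O:7])[CH:8](N)[OH:6]>>C=C([CH:9](C)[OH:7])[C:8](N)=[O:6]`. A class here gathers steps in which the same bonds change; in this step a carbon-hydrogen bond forms, a hydrogen-oxygen bond forms, a carbon-hydrogen bond breaks, a hydrogen-oxygen bond breaks, a carbon-oxygen single bond becomes a double bond and a carbon-oxygen double bond becomes a single bond; its fellow members are steps that start from one molecule, from two public data sets, recomputed here. Of a structure only the changing bonds, and which of them have an atom in common, decide on membership; 10 non-hydrogen atoms is the largest member's size.

C9-H8 and O7-H6 have to be made, and C8-H8 and O6-H6 have to be broken: H8 goes from C8 to C9, and H6 goes from O6 to O7. The starting molecule is a small open chain with an alkene carbon at its centre. That carbon carries a methylene end through its double bond, and it has two single-bonded neighbours, C8 and C9, which are not bonded to each other. C9 is a ketone carbon, with a methyl group on it and a double bond to O7. C8 is a saturated carbon, and it bears an amino group, the hydroxyl oxygen O6 with its hydrogen H6, and the hydrogen H8. In the same step C8-O6 rises to a double bond and C9-O7 drops to a single bond. At the saddle point the reacting atoms C8, H8, C9, O7, H6 and O6 form a ring of six atoms. The product is new at both ends: C8 is now the carbon of a primary amide, and C9 is now the carbon of a secondary alcohol, bearing the former H8 and the hydroxyl oxygen O7 with the former H6.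

The two barriers told here count from the minimum at the reactant end of the path; in this class one molecule passes through the saddle point; all at B3LYP-D3(BJ)/def2-SVP, geometries and harmonic frequencies too, as an ideal gas at 298.15 K and 1 atm. A Gibbs free energy of activation adds to the electronic barrier the changes in zero-point energy, thermal enthalpy and, times minus the temperature, entropy. In electronic energy the barrier is 51.7 kcal/mol, in free energy 47.6 kcal/mol: this step's correction comes to -4.1 kcal/mol. Counted over 76 of the class's steps, the correction has a median of -3.2 kcal/mol; the middle four fifths reach from -4.3 kcal/mol to -2.5 kcal/mol; the step told here lies inside that range. For a further step of the class: its electronic barrier less 3.2 kcal/mol, margin 1.1 kcal/mol: enough in at least four of five counted steps. Checked on this step itself: 48.5 kcal/mol from the rule, 47.6 kcal/mol from the calculation, a distance of 0.9 kcal/mol, inside the margin.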